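Look at the bicycle as drawn: `COC(OC)[C:7]1=[C:1](C#N)[C@@H:8]2O[C@H:5]1[CH:2]=[CH:6]2`. Two bridgehead carbons, C8 and C5, each carry one hydrogen, and three bridges tie them together: a lone oxygen, a bare two-carbon alkene and a substituted two-carbon alkene. On the bare bridge, C2 and C6 each hold a hydrogen and nothing else. On the substituted bridge, C1 carries the cyano group and is bonded to C8, while C7 carries the acetal group, a carbon with two methoxy groups, and is bonded to C5.

The oxygen stays put on both routes, and each route cuts one carbon bridge away from both bridgeheads. On the bare-bridge path the change is `COC(OC)[C:7]1=[C:1](C#N)[C@@H:8]2O[C@H:5]1[CH:2]=[CH:6]2>>COC(OC)[c:7]1[c:1](C#N)[cH:8]o[cH:5]1.[CH:6]#[CH:2]`. C8-C6 and C5-C2 break, C2 and C6 leave as acetylene, and the furan left behind keeps the cyano and acetal groups. On the substituted-bridge path the change is `COC(OC)[C:7]1=[C:1](C#N)[C@H:8]2O[C@@H:5]1[CH:2]=[CH:6]2>>COC(OC)[C:7]#[C:1]C#N.o1[cH:8][cH:6][cH:2][cH:5]1`. C8-C1 and C5-C7 break, C1 and C7 leave as an alkyne bearing both groups, and a bare furan stays behind. The reactants drawn for the two paths are mirror images, and either enantiomer can take either path.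

From the structures one would expect the substituents to decide between the two. The forecaster reasoned that electron density would shift toward C1 and C7 as their bonds to the bridgeheads stretched, and that the cyano group would stabilize it. It argued that the acetal carbon would add some polarization. For the bare bridge, the forecaster thought that C2 and C6 would offer no acceptor to take up density. That transition state should be more synchronous and more biradical-like, and that should cost extra energy. The forecaster judged that the substituted furan left behind on that path would not make up for this. The forecaster expected that the loss of the more substituted bridge would have the lower barrier. It guessed a size for the gap as well.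

Unless something else is named, an energy here is an electronic energy at ωB97M-V/def2-TZVP on geometries from B3LYP-D3(BJ)/def2-SVP in the gas phase, and a barrier is counted from the reactant at its lowest located minimum. As for the ordering of the two paths, the blind forecast that the loss of more substituted bridge path would have the lower barrier holds: the barrier in electronic energy above the reactant at its lowest located minimum at ωB97M-V/def2-TZVP//B3LYP-D3(BJ)/def2-SVP in the gas phase on the loss of less substituted bridge path, 43.2 kcal/mol, is higher than that on the loss of more substituted bridge path, 40.1 kcal/mol. The blind forecast of 7.0 kcal/mol for the gap by which the loss of more substituted bridge path would lie below the other, both barriers taken in electronic energy above the reactant at its lowest located minimum at ωB97M-V/def2-TZVP//B3LYP-D3(BJ)/def2-SVP in the gas phase, came out 3.9 kcal/mol too large. In the calculation, the barrier in electronic energy above the reactant at its lowest located minimum at ωB97M-V/def2-TZVP//B3LYP-D3(BJ)/def2-SVP in the gas phase of the loss of less substituted bridge path lies 3.1 kcal/mol above that of the loss of more substituted bridge path. The loss of more substituted bridge path is favoured over the loss of less substituted bridge path, of the paths computed.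

Those are the heights; next comes what the two saddle points look like. Charges are IAO charges and bond orders are Wiberg bond orders in the IAO basis, at B3LYP-D3(BJ)/def2-SVP. On the bare-bridge path the saddle point has 2.12 Å for C8-C6 and 2.19 Å for C5-C2 at the transition state of the loss of less substituted bridge path. On the substituted-bridge path the optimised structure has 2.39 Å for C8-C1 and 1.96 Å for C5-C7 at the transition state of the loss of more substituted bridge path. Of that pair of breaking bonds, at the transition state of the loss of more substituted bridge path, C8-C1 is further along than C5-C7. As for the position of the saddle points along the two routes, the transition state is late in both paths.

Now the carbons of each departing bridge. The bare-bridge path has C2 with a charge of -0.20 e at the transition state of the loss of less substituted bridge path and C6 with a charge of -0.21 e. The substituted-bridge path has C7 with a charge of -0.03 e at the transition state of the loss of more substituted bridge path and C1 with a charge of -0.13 e. At the bridgeheads, the two paths are about the same in the charge on C8 and the charge on C5, all at the transition state.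

For the end points of the two routes, with the fragments apart, the reaction energy in electronic energy between the separate, relaxed molecules of the two sides at ωB97M-V/def2-TZVP//B3LYP-D3(BJ)/def2-SVP in the gas phase on the loss of more substituted bridge path, 21.2 kcal/mol, is higher than that on the loss of less substituted bridge path, 18.9 kcal/mol. Finally, the method that supplied the geometries has barriers of its own: the barrier in electronic energy above the reactant at its lowest located minimum at B3LYP-D3(BJ)/def2-SVP in the gas phase on the loss of more substituted bridge path, 31.6 kcal/mol, is lower than that on the loss of less substituted bridge path, 38.7 kcal/mol.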